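Reading the drawing: `C[C:2]1(C)[O:1][CH:6]=[C:8]1c1ccccc1>>C[C:2](C)=[C:8](c1ccccc1)[CH:6]=[O:1]`. C2 carries two methyl groups, C8 carries a phenyl group, and C6 carries one hydrogen. As drawn, from left to right, this step is a four-electron ring opening of a 2H-oxete.

On the left stands a four-membered ring of one oxygen and three carbons, with one double bond in the ring and an ether oxygen. On the right stands an open chain, an unsaturated aldehyde with a tetrasubstituted alkene. The two are isomers, one molecule on each side, and neither carries a formal charge.

O1-C2 breaks, and that opens the ring. As drawn, the right side has no bond between two atoms that are unbonded on the left. O1-C6 rises to a double bond, and O1 ends as a terminal carbonyl oxygen on C6, the aldehyde carbon. C6-C8 drops to a single bond. C8-C2 rises to a double bond, the new alkene. On the product side, the phenyl group stands on the alkene carbon bonded to the aldehyde carbon, and the two methyl groups share the other alkene carbon.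

Both reaction energies are differences between the reactant and the product, each at its lowest located minimum, product side less reactant side; everything here is at B3LYP-D3(BJ)/def2-SVP in the gas phase, the geometries and harmonic frequencies too; throughout this class one molecule becomes another; each species counts as an ideal gas at 1 atm, 298.15 K. The electronic reaction energy of this step, -19.2 kcal/mol, becomes -20.8 kcal/mol in free energy: the correction amounts to -1.6 kcal/mol. The number of molecules stays the same, so translation and nearly all rotation carry over: the entropy term alone comes to -1.3 kcal/mol; the remaining -0.3 kcal/mol of the correction comes from zero-point energy and thermal enthalpy. Class aside, over 14,077 computed steps in which one molecule becomes another, none larger than 26 non-hydrogen atoms, the median of the corrections is 0.0 kcal/mol and four in five fall between -1.7 kcal/mol and +2.8 kcal/mol; where no class is known, nothing is added to the electronic reaction energy; keep a margin of 2.8 kcal/mol. Within the class, over 319 counted steps, the correction has its median at -1.3 kcal/mol; -2.0 kcal/mol to -0.7 kcal/mol holds four of five; the step told here stands inside that range. To estimate the reaction energy in free energy of a further step of this class, take 1.3 kcal/mol off its electronic reaction energy and allow 0.7 kcal/mol, that range's farthest reach from its median; it is the correction's spread that the margin measures: how accurate the reaction energy is at this level is another matter. Worked on this step, the rule by the count of molecules keeps -19.2 kcal/mol; computed: -20.8 kcal/mol; 1.6 kcal/mol apart, inside the count's margin of 2.8 kcal/mol. Worked with the class's median, -19.2 kcal/mol less 1.3 kcal/mol comes to -20.5 kcal/mol, 0.3 kcal/mol from the computed -20.8 kcal/mol, inside the class's margin of 0.7 kcal/mol; the nearer estimate is the class's.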